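The 4-fluorophenyl member: `FC(F)(F)[CH:5]=[CH2:10].Fc1ccc([C:6](=[O:2])[O:9][OH:8])cc1>>FC(F)(F)[C@H:5]1[CH2:10][O:8]1.Fc1ccc([C:6]([OH:2])=[O:9])cc1`. The cyclopentyl member: `FC(F)(F)[CH:5]=[CH2:10].C1CCC([C:6](=[O:2])[O:9][OH:8])C1>>FC(F)(F)[C@H:5]1[CH2:10][O:8]1.C1CCC([C:6]([OH:2])=[O:9])C1`.

One class holds both reactions shown: taken from left to right as drawn, either one is an epoxidation of an alkene by a peracid (the Prilezhaev reaction).

The single change between the two structures is the group on C6: the 4-fluorophenyl member carries a 4-fluorophenyl ring there, the cyclopentyl member a cyclopentyl ring. On the left-hand side of each reaction stand an alkene, with a trifluoromethyl group on C5, and a peracid, in which C6 has a double bond to O2 and a single bond to O9, and O9 is joined through O8 to H8. On the right-hand side of each stand an epoxide, a three-membered ring, and a carboxylic acid. In both reactions the right-hand side has three bonds that the left-hand side lacks: C10-O8 and C5-O8 close the epoxide around O8, and H8-O2 turns O2 into the hydroxyl oxygen of the acid. Two bonds of the left-hand side are gone: O8-H8 and O8-O9. C10-C5 drops to a single bond, O9-C6 rises to a double bond, and C6-O2 drops to a single bond. The varied group is bonded directly to C6 on both sides, in the peracid and in the acid, and C6 is an atom whose bonds change. O2 and O9 are the neighbours of C6 that take part in these changes, and O8 is bonded to O9. C5 and C10 belong to the other molecule of the left-hand side.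

The reaction energies compared are electronic ones, for the gas phase; both reaction energies are defined alike: the difference between the separate, relaxed molecules of the two sides, with the left-hand side subtracted; at neither level is a structure relaxed again: reactants and products stand as optimised at B3LYP-D3(BJ)/def2-SVP; two reaction energies within 1.0 kcal/mol of each other are too close to call; otherwise the more negative one is named as the lower. The 4-fluorophenyl member has a reaction energy of -47.4 kcal/mol at B3LYP-D3(BJ)/def2-SVP, the cyclopentyl member one of -46.2 kcal/mol: a difference of 1.2 kcal/mol, and the 4-fluorophenyl member lies lower. The reaction energies at B3LYP-D3(BJ)/def2-TZVP are -44.5 kcal/mol (the 4-fluorophenyl member) and -43.1 kcal/mol (the cyclopentyl member); the 4-fluorophenyl member's reaction energy is the lower of the two, by 1.4 kcal/mol. Run the cyclopentyl member's reaction forwards and the 4-fluorophenyl member's backwards, on paper: the energy of that exchange is the cyclopentyl member's reaction energy less the 4-fluorophenyl member's. Putting B3LYP-D3(BJ)/def2-TZVP in place of B3LYP-D3(BJ)/def2-SVP shifts the 4-fluorophenyl member's reaction energy by +2.9 kcal/mol and the cyclopentyl member's by +3.1 kcal/mol: the difference goes from +1.2 kcal/mol to +1.4 kcal/mol, a change of 0.2 kcal/mol. For 570 pairs from 412 reactions of the class, one reaction energy shifts by 2.9 kcal/mol and a pair's difference by 0.2 kcal/mol (median sizes); in eight pairs out of ten the difference changes by 0.5 kcal/mol at most; 314 pairs can be ranked at B3LYP-D3(BJ)/def2-SVP, and at B3LYP-D3(BJ)/def2-TZVP the ranking is unchanged in 302, reversed in none and lost, as too close, in 12; that count includes this pair. In the case of one more pair from this class, estimate the difference at B3LYP-D3(BJ)/def2-TZVP by the one at B3LYP-D3(BJ)/def2-SVP; eight times out of ten the two lie within 0.5 kcal/mol; the lower member stays the lower in 302 of 314 pairs that can be ranked; for a single reaction energy the median shift is 2.9 kcal/mol, two times the difference's 0.2 kcal/mol or more; agreement between the two settings is counted; the accuracy of either level is a separate matter. This pair's own difference changes by 0.2 kcal/mol between the two settings, within the rule's 0.5 kcal/mol; and the 4-fluorophenyl member keeps the lower reaction energy from B3LYP-D3(BJ)/def2-SVP to B3LYP-D3(BJ)/def2-TZVP.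

How often such an estimate holds was counted on some computed cases of the class; for further cases it may hold less often.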